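On seeing `Fc1cccc([C:4]([CH2:9][CH2:5][CH:6]=[CH2:8])=[CH2:2])c1` and `Fc1cccc([C:4](=[CH2:9])[CH2:2][CH2:8][CH:6]=[CH2:5])c1`, the forecaster thought at once of a shift within a chain of six carbon atoms. The drawn structures say this much. C5-C9 breaks in the middle of the chain, and C8-C2 forms between the two methylene ends. C6-C5 rises to a double bond and C9-C4 rises to a double bond. C8-C6 drops to a single bond and C4-C2 drops to a single bond. The fluorophenyl ring is attached to C4, and without labels both sides of the equation are the same compound, `C=CCCC(=C)c1cccc(F)c1`. The reacting atoms C2, C4, C9, C5, C6 and C8 form a ring of six atoms at the saddle point, in the boat shape.

The forecaster reasoned that a step leading from a compound to itself should be thermoneutral. A transition state of such a step was expected to be central. The forecaster argued that the boat shape should cost extra energy over a chair, since the two three-carbon fragments would lie eclipsed over one another. The forecaster thought that the aryl-bearing carbon would take on some radical-like character and that the attached aryl ring would stabilise it, but mistakenly put this down to the fragments coming apart: C4 is the middle carbon of its allyl fragment, and gains such character only if bond making runs ahead of bond breaking. The fluorine in the meta position was expected to do nothing strong in either direction. The barrier should then be the boat's penalty added onto an aryl-lowered chair-like value. The forecaster reasoned further that the aryl group would pull the saddle point toward a tighter geometry, so both partial bonds should come out short for a boat. The two lengths were expected to be almost equal, with the breaking bond guessed a touch shorter because the aryl ring would not treat both fragments alike.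

Geometry comes before energy. The optimised saddle point carries a single imaginary frequency of 511i cm-1, and the path runs in one stage. Between the two methylene ends it has a C8-C2 distance of 2.16 Å at the transition state, against a C8-C2 distance of 1.54 Å at the product end of the path. On this new bond, the blind forecast of 2.05 Å for C8-C2 at the transition state is 0.11 Å shorter than the calculated value and counts as a hit. The bond in the middle of the chain starts from a C5-C9 distance of 1.55 Å at the reactant end of the path, and the saddle point has a C5-C9 distance of 2.17 Å at the transition state. The forecast of 2.00 Å for C5-C9 is 0.17 Å shorter than the calculated value.

How far each bond has come is a matter of bond orders, and by bond order is meant the Wiberg bond order in the IAO basis, by charge the IAO charge, at B3LYP-D3(BJ)/def2-SVP. The two partial bonds appear as C8-C2 with a bond order of 0.44 at the transition state and C5-C9 with a bond order of 0.43. On the unsubstituted side of the ring the calculation finds C6-C5 with a bond order of 1.46 and C8-C6 with a bond order of 1.45. The aryl-bearing side has C9-C4 with a bond order of 1.41 and C4-C2 with a bond order of 1.40. In terms of progress, C8-C2 has made 44% of its change in bond order, and C5-C9 has made 56% of its change in bond order. The six changes yield a synchronicity of 0.88 at the transition state, and on average the two forming and breaking bonds stand at 50% of their change in bond order at the transition state. As to where the saddle point lies along the path, the blind forecast that the transition state would be central holds: the transition state is central.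

There remains the height of the climb. A convention is needed for it: unless something else is named, an energy here is an electronic energy at ωB97M-V/def2-TZVP on geometries from B3LYP-D3(BJ)/def2-SVP in the gas phase, and a barrier is counted from the minimum at the reactant end of the path. Between the two ends the computed path has a reaction energy of -0.8 kcal/mol in electronic energy between the minima at the two ends of the path at ωB97M-V/def2-TZVP//B3LYP-D3(BJ)/def2-SVP in the gas phase. The boat saddle point stands for a 43.2 kcal/mol barrier in electronic energy above the minimum at the reactant end of the path at ωB97M-V/def2-TZVP//B3LYP-D3(BJ)/def2-SVP in the gas phase. For this quantity, the blind forecast of 38.0 kcal/mol for the barrier in electronic energy above the minimum at the reactant end of the path at ωB97M-V/def2-TZVP//B3LYP-D3(BJ)/def2-SVP in the gas phase lies 5.2 kcal/mol under the calculated value.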